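`CO[C:1]([O:3][CH2:7][C:9](c1cccc(F)c1)=[CH2:8])=[S:4]>>CO[C:1](=[O:3])[S:4][CH2:8][C:9](c1cccc(F)c1)=[CH2:7]`

`CO[C:1]([O:3][CH2:7][C:9](C1CCCC1)=[CH2:8])=[S:4]>>CO[C:1](=[O:3])[S:4][CH2:8][C:9](C1CCCC1)=[CH2:7]`

Each of the two reactions drawn here, read from left to right, is a [3,3] rearrangement of an O-allylic thiono compound to the S-allylic thiolo compound, drawn as one step.

One thing changes between the two drawings: the group on C9. In the 3-fluorophenyl member, C9 carries a benzene ring with a fluorine meta to the ring carbon attached to C9. In the cyclopentyl member, C9 carries a saturated five-membered carbon ring. The atom labels are shared by both members, and the same bonds change in each.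

Each starting material is a thiocarbonate. C1 carries a methoxy group, a double bond to S4 and a single bond to O3. From O3 the chain runs to the methylene carbon C7 and on to C9, which has a double bond to the terminal methylene carbon C8.

In both reactions, S4-C8 forms and O3-C7 breaks. In the same step, C1-O3 rises to a double bond and S4-C1 drops to a single bond. Along the carbon chain, C7-C9 rises to a double bond and C9-C8 drops to a single bond. C9 belongs to neither S4-C8 nor O3-C7, but it is directly bonded to both C7 and C8, which places the changed group next to the carbons where those two bonds break and form.

Each product is a thiolocarbonate. C1 holds the methoxy group, a double bond to O3 and a single bond to S4. S4 is attached to C8, and C8 is attached to C9, which has a double bond to C7, the new terminal methylene carbon.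

All barriers here come from one level, B3LYP-D3(BJ)/def2-SVP, in the gas phase; which barrier is the lower is said only for gaps over 1.0 kcal/mol; the zero of both barriers is the reactant at its lowest located minimum; both kinds of energy rest on the geometries computed at B3LYP-D3(BJ)/def2-SVP, and the harmonic frequencies are computed there too; 298.15 K and 1 atm, ideal gas, are the conditions of the free energies.

In electronic energy the barrier is 23.7 kcal/mol for the 3-fluorophenyl member and 25.9 kcal/mol for the cyclopentyl member: the two lie 2.2 kcal/mol apart, and the 3-fluorophenyl member has the lower barrier.

The 3-fluorophenyl member's barrier stands at 23.2 kcal/mol and the cyclopentyl member's at 25.0 kcal/mol in free energy: the 3-fluorophenyl member has the lower barrier, by 1.8 kcal/mol.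

From electronic energy to free energy the 3-fluorophenyl member's barrier moves by -0.5 kcal/mol and the cyclopentyl member's by -0.9 kcal/mol; the gap between the two, counted as the cyclopentyl member's barrier less the 3-fluorophenyl member's, changes from +2.2 kcal/mol to +1.8 kcal/mol, by 0.4 kcal/mol.

With 143 pairs of 121 reactions of this class counted, a barrier's move has a median size of 0.8 kcal/mol, a gap's move one of 0.5 kcal/mol, and eight of ten gaps move by no more than 1.1 kcal/mol; 79 of the pairs have a gap that is called in electronic energy: in free energy the order is kept in 61 of these, turned round in none and too close to call in 18; the count takes in this pair too.

With a further pair of the class in view, carry the gap over from electronic energy to free energy unchanged and allow 1.1 kcal/mol, which covers eight cases of ten; a single barrier moves further, though by less than twice as much: 0.8 kcal/mol in the median against 0.5 kcal/mol; these numbers leave aside how near the harmonic treatment comes to the truth.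

This pair's own move of the gap, 0.4 kcal/mol, lies within the 1.1 kcal/mol that covers eight cases of ten; the order of the two holds, with the 3-fluorophenyl member the lower in electronic energy as in free energy.

How often such an estimate holds was counted on some computed cases of the class; for further cases it may hold less often.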